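Start with the ring in `c1ccc(-[c:7]2nc[cH:6][n:8][n:9]2)cc1`, and look at what sits on the atoms that will react. C7 carries the phenyl group and has N9 as a neighbour. C6, on the opposite side of the ring, carries a hydrogen and has N8 as a neighbour. N8 and N9 are bonded to each other, and the ring has six atoms. Now take the partner, `Br[C:2]#[CH:3]`. You see bromine on C2 and hydrogen on C3, with a triple bond between these two carbons.

Here is the whole step as drawn: `c1ccc(-[c:7]2nc[cH:6][n:8][n:9]2)cc1.Br[C:2]#[CH:3]>>Br[c:2]1[cH:6]cn[c:7](-c2ccccc2)[cH:3]1.[N:8]#[N:9]`. What must change? Two bonds form, C7-C3 and C6-C2. Two bonds break, C7-N9 and N8-C6. That frees N8 and N9 as a molecule of dinitrogen, and you are left with a new six-membered ring in which the phenyl group stands on C7 and the bromine on C2.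

The step drawn here, read from left to right, is a Diels-Alder reaction of a triazine or pyridazine with an alkyne in which dinitrogen leaves in the same kinetic step. From the saddle point the path followed at this level leads down to the aromatic ring and N2 and passes the bicyclic adduct's geometry without stopping at a minimum.

The saddle point and the minima on both sides were optimised at B3LYP-D3(BJ)/def2-SVP, in the gas phase. Every other level you meet today is a single point on that same set of geometries. So two questions are open. How high is the barrier at the level of the geometries, and how far does the number differ from level to level?

To read the energies, note that what follows is electronic energy at B3LYP-D3(BJ)/def2-SVP in the gas phase wherever nothing else is named, with each barrier counted from the separated molecules. The calculation gives a barrier in electronic energy above the separated molecules at B3LYP-D3(BJ)/def2-SVP in the gas phase that comes to 20.8 kcal/mol. Now for the single points. The opening one yields a barrier in electronic energy above the separated molecules at B3LYP/6-31G(d)//B3LYP-D3(BJ)/def2-SVP in the gas phase that comes to 28.2 kcal/mol. Put another functional on that basis set and you meet a barrier in electronic energy above the separated molecules at M06-2X/6-31G(d)//B3LYP-D3(BJ)/def2-SVP in the gas phase that comes to 21.8 kcal/mol. The remaining single point brings a barrier in electronic energy above the separated molecules at PBE0-D3(BJ)/def2-SVP//B3LYP-D3(BJ)/def2-SVP in the gas phase that comes to 18.0 kcal/mol.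

What about the two ends of the step? Taken at the level of the geometries, the two sides are separated by a reaction energy of -103.5 kcal/mol in electronic energy between the separate, relaxed molecules of the two sides at B3LYP-D3(BJ)/def2-SVP in the gas phase. The single points, in the same sequence, offer a reaction energy of -102.2 kcal/mol in electronic energy between the separate, relaxed molecules of the two sides at B3LYP/6-31G(d)//B3LYP-D3(BJ)/def2-SVP in the gas phase. Next you have a reaction energy of -106.2 kcal/mol in electronic energy between the separate, relaxed molecules of the two sides at M06-2X/6-31G(d)//B3LYP-D3(BJ)/def2-SVP in the gas phase. The list closes with a reaction energy of -104.6 kcal/mol in electronic energy between the separate, relaxed molecules of the two sides at PBE0-D3(BJ)/def2-SVP//B3LYP-D3(BJ)/def2-SVP in the gas phase.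

Back to the barrier, then. What is the shift for each level, set against the level of the geometries? Here is the opening case: in electronic energy in the gas phase, the change from B3LYP-D3(BJ)/def2-SVP to B3LYP/6-31G(d)//B3LYP-D3(BJ)/def2-SVP raises the barrier, counted from the separated molecules, by 7.4 kcal/mol. And here is the other case: in electronic energy in the gas phase, the change from B3LYP-D3(BJ)/def2-SVP to PBE0-D3(BJ)/def2-SVP//B3LYP-D3(BJ)/def2-SVP lowers the barrier, counted from the separated molecules, by 2.8 kcal/mol.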